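The first thing the forecaster thought on seeing `COc1cc[c:8]([O:1]/[C:5](C(F)(F)F)=[N:9]/C)cc1>>COc1cc[c:8]([N:9](C)[C:5](C(F)(F)F)=[O:1])cc1` was that the lone pair of N9 would attack C8 and that C8-O1 would loosen.

The step drawn here, read from left to right, is a Chapman rearrangement.

Worth reading the drawing slowly. On the left, C8 is a ring carbon bearing O1, with a methoxy group para to it on the same ring. O1 is joined to C5, C5 carries the trifluoromethyl group, and C5 is double-bonded to N9, which carries a methyl group. On the right, N9 carries the methyl group, C5 and C8, and C5 is double-bonded to O1. So C8-N9 forms and C8-O1 breaks, while O1-C5 rises to a double bond and C5-N9 drops to a single bond.

Now the forecaster's route to a barrier. The forecaster reasoned that the para methoxy group would push electron density onto C8 and that this would disfavor negative charge building there. The forecaster argued that the trifluoromethyl group would pull density away from N9 and weaken it as a nucleophile. The biggest obstacle was expected to be geometric. The forecaster assumed a cyclic arrangement of O1, C5, N9 and C8 that would force N9 toward C8 at an awkward angle. It judged that this angle would prevent a well-aligned attack on the ring, and it expected all of these effects to push the barrier up.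

For the transition state the forecaster pictured a tight cyclic arrangement with C8 taking on some tetrahedral quality. Both partial bonds to C8 were expected to be long and comparable. The forecaster reasoned that O1 would still be substantially attached, so C8-O1 should be the shorter of the two. It concluded that the constrained ring would keep bond making and bond breaking closely coupled, so the transition state should be central.

Now the calculation. What follows is electronic energy at ωB97M-V/def2-TZVP on geometries from B3LYP-D3(BJ)/def2-SVP in the gas phase wherever nothing else is named, with each barrier counted from the minimum at the reactant end of the path.

First, the height of the climb. The calculation gives a 47.7 kcal/mol barrier in electronic energy above the minimum at the reactant end of the path at ωB97M-V/def2-TZVP//B3LYP-D3(BJ)/def2-SVP in the gas phase. The blind forecast of 40.0 kcal/mol for the barrier in electronic energy above the minimum at the reactant end of the path at ωB97M-V/def2-TZVP//B3LYP-D3(BJ)/def2-SVP in the gas phase was 7.7 kcal/mol too low.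

Across the whole step there is a reaction energy in electronic energy between the minima at the two ends of the path at ωB97M-V/def2-TZVP//B3LYP-D3(BJ)/def2-SVP in the gas phase that comes to -18.6 kcal/mol. The path has a single stage.

Next, the geometry around C8. The reactant carries a C8-O1 distance of 1.39 Å at the reactant end of the path, and the optimised transition state has a C8-O1 distance of 1.83 Å at the transition state. The forecast of 1.88 Å for C8-O1 was 0.05 Å too long, which counts as a hit.

On the nitrogen side, the product carries a C8-N9 distance of 1.44 Å at the product end of the path, and the transition state has a C8-N9 distance of 1.95 Å at the transition state. The forecast of 1.98 Å for C8-N9 was 0.03 Å too long, which counts as a hit.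

Then the electronic side of the same structure. By bond order is meant the Wiberg bond order in the IAO basis, by charge the IAO charge, at B3LYP-D3(BJ)/def2-SVP. The two bonds at C8 show a bond order of 0.44 for C8-N9 at the transition state and a bond order of 0.48 for C8-O1. At C5 the transition state has a bond order of 1.33 for O1-C5 and a bond order of 1.58 for C5-N9.

Charges next, paired by atom. The reactant has a charge of -0.31 e on O1 at the reactant end of the path, and the transition state has a charge of -0.39 e on O1 at the transition state. N9 shows a charge of -0.30 e on N9 at the reactant end of the path and a charge of -0.24 e on N9 at the transition state.

Last question: how far along is the saddle point? C8-N9 has made 45% of its change in bond order, and C8-O1 has made 50% of its change in bond order. C8-O1 and C8-N9 are about equally far along at the transition state. On average the two forming and breaking bonds stand at 48% of their change in bond order at the transition state. The blind forecast that the transition state would be central holds: this is a central transition state.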